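Start with the bonds that have to be made and broken in `O=[C:5]1[CH:3]=[C:1](C2OCCO2)[C@H:2]1Cl>>O=[C:5]=[CH:3]/[C:1](C1OCCO1)=[CH:2]/Cl`, and read them by their labels. Which bond has to go? C5-C2 breaks: on the left C5 is joined to C2, and on the right that link is gone. And which bond has to be made? You will find no new pair of bonded atoms on the right, so everything else is a change of bond order. Walk along the chain from C5. C5-C3 rises to a double bond. C3-C1 drops to a single bond. C1-C2 rises to a double bond. That makes one bond that breaks and three bonds that change order.

Now look at what carries those bonds. On the left you have a cyclobutenone, a four-membered ring. C5 is the ketone carbon, C3 bears a hydrogen, C1 is double-bonded to C3, and C2 is bonded back to C5. C1 carries a dioxolane ring, a five-membered ring with two oxygens, attached through the carbon between those oxygens. C2 carries the chlorine and a hydrogen, and it is a stereocentre as drawn.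

What do you have on the right? An open chain, a vinylketene. The ketone oxygen, C5 and C3 now stand in a row joined by two double bonds. C3 is singly bonded to C1, and C1 is double-bonded to C2. The stereocentre is gone, and C2 is now a double-bond carbon.

What about the groups? The chlorine stays on C2 from left to right. The dioxolane ring stays on C1, and none of its bonds changes. So the whole event belongs to the four ring carbons. How high is the pass between these two structures?

Energies are electronic, at B3LYP-D3(BJ)/def2-SVP; the barrier is counted from the minimum at the reactant end of the path; each number in a solvent rests on single points at the gas-phase geometries and is set against the gas phase; 0.5 kcal/mol or less counts as about the same. The calculation gives this ring opening a barrier of 22.4 kcal/mol in the gas phase. Acetonitrile raises the barrier by 1.4 kcal/mol in the conductor-like model and raises it by 1.9 kcal/mol in SMD. Toluene raises the barrier by 0.8 kcal/mol in the conductor-like model and raises it by 1.3 kcal/mol in SMD. Of the two solvents in the conductor-like model, acetonitrile gives the higher barrier, by 0.6 kcal/mol. The charges are IAO charges. The labelled atoms are the ring carbons C1, C2, C3 and C5 of the reactant as drawn, and at them C5-C2 breaks, C5-C3 rises to a double bond, C1-C2 rises to a double bond and C3-C1 drops to a single bond. At the transition state the labelled atoms bear 0.20 e more charge, signs aside, than at the reactant end of the path. Of every 100 of the 2,962 steps computed alike whose labelled atoms bear over 0.10 e more charge, signs aside, at the transition state, acetonitrile in the conductor-like model lowers the barrier in 71, leaves it about the same in 20 and raises it in 9: this step is one of the 9 with the higher barrier; in SMD acetonitrile raises this step's barrier.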